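`C[BH-:8](C)[O+:9]=[CH:1]Cc1ccc(C(F)(F)F)cc1`

Two methyl groups stand on the boron B8, and a methylene group attached to a benzene ring stands on the carbon C1, in the reaction as drawn: `C[BH-:8](C)[O+:9]=[CH:1]Cc1ccc(C(F)(F)F)cc1>>C[B:8](C)[O:9][CH2:1]Cc1ccc(C(F)(F)F)cc1`. As drawn, from left to right, this step is a hydride shift from boron to carbon in the Lewis adduct of a borane and a carbonyl compound.

What is the molecule on the reactant side? Its boron B8 has four bonds, to the two methyl carbons, to the hydrogen H8 and to the oxygen O9, and it carries a formal negative charge. O9 carries a formal positive charge and is joined to C1 by a double bond. C1 bears one hydrogen of its own besides the methylene carbon. The benzene ring has six carbons, and the trifluoromethyl group stands on the ring carbon para to the methylene group.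

What is the molecule on the product side? It is neutral, with no formal charge on any atom. B8 has three bonds, to the two methyl carbons and to O9. O9 has two single bonds, one to B8 and one to C1, and it links the boron to a two-carbon chain that ends at the benzene ring. C1 bears two hydrogens, and H8 is one of them.

Which bonds are new, and which are gone? H8-C1 forms and B8-H8 breaks, as H8 passes from B8 to C1. C1-O9 drops to a single bond.

By reaction energy is meant the difference between the reactant and the product, each at its lowest located minimum; the geometries come from B3LYP-D3(BJ)/def2-SVP and stay the same at both levels; electronic energies in the gas phase are used throughout.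

This step's reaction energy is -49.4 kcal/mol at B3LYP-D3(BJ)/def2-SVP and -47.8 kcal/mol at B3LYP-D3(BJ)/def2-TZVP, a shift of +1.6 kcal/mol.

Over 253 counted steps of this class, the shift has its median at +1.1 kcal/mol; +0.3 kcal/mol to +1.5 kcal/mol holds eight of ten; this step is among those counted and lies over that span.

As to a further step of the class, the class's rule gives its reaction energy at B3LYP-D3(BJ)/def2-TZVP as the one at B3LYP-D3(BJ)/def2-SVP plus 1.1 kcal/mol, usually to within 0.8 kcal/mol (how far the span above reaches from its median); that margin is on the change of level alone.

On this step: -49.4 kcal/mol plus 1.1 kcal/mol gives -48.3 kcal/mol; the calculation at B3LYP-D3(BJ)/def2-TZVP has -47.8 kcal/mol, 0.5 kcal/mol away, inside the margin; a step beyond the span's end nearer the median can still lie inside the margin, which is the span's longer side.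

How often such an estimate holds was counted on some computed cases of the class; for further cases it may hold less often.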